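In `CCC[Si-:5](CCC)[S@H+:7]CC>>CCC[SiH:5](CCC)[S:7]CC`, the bond Si5-H7 has to form and the bond S7-H7 has to break. The step drawn here, read from left to right, is a shift of a hydrogen from sulfur to silicon in the Lewis adduct of a silylene with a single thiol molecule, the second half of the insertion into the S-H bond, computed in the gas phase. On the left, Si5 carries two propyl groups and a formal negative charge, while S7 carries an ethyl group, H7 and a formal positive charge. On the right, both formal charges are gone, Si5 holds the former H7, and S7 keeps its ethyl group and its link to Si5. H7 thus travels between two atoms that are already bonded to each other. How high is the saddle point between these two structures? From which starting point is that height counted? How far does the number move with the level of theory, and what does a surrounding medium do to it?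

Unless something else is named, an energy here is an electronic energy at ωB97M-V/def2-TZVP on geometries from B3LYP-D3(BJ)/def2-SVP in the gas phase and a barrier is counted from the reactant at its lowest located minimum. On this footing the calculation yields a 14.8 kcal/mol barrier at ωB97M-V/def2-TZVP//B3LYP-D3(BJ)/def2-SVP in the gas phase, in electronic energy, above the reactant at its lowest located minimum. The path itself begins in a minimum of its own, which offers a second starting point for the count. The same saddle point then comes out with a 12.1 kcal/mol barrier at ωB97M-V/def2-TZVP//B3LYP-D3(BJ)/def2-SVP in the gas phase, in electronic energy, above the minimum at the reactant end of the path.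

The level of theory is the next thing to vary, and with the saddle point and the minima on both sides kept as optimised at B3LYP-D3(BJ)/def2-SVP, the barrier in electronic energy above the reactant at its lowest located minimum in the gas phase comes to 11.8 kcal/mol at B3LYP-D3(BJ)/def2-SVP, 12.0 kcal/mol at B3LYP/6-31G(d), 13.8 kcal/mol at M06-2X/6-311+G(d,p), 11.0 kcal/mol at PBE0-D3(BJ)/def2-SVP and 14.8 kcal/mol at ωB97M-V/def2-TZVP. Each of these values can also be set against the level that supplied the geometries. Taking the comparisons one at a time, in electronic energy in the gas phase, the change from B3LYP-D3(BJ)/def2-SVP to B3LYP/6-31G(d)//B3LYP-D3(BJ)/def2-SVP moves the barrier, counted from the reactant at its lowest located minimum, by 0.2 kcal/mol: the two values count as about the same. In the second comparison, in electronic energy in the gas phase, the change from B3LYP-D3(BJ)/def2-SVP to M06-2X/6-311+G(d,p)//B3LYP-D3(BJ)/def2-SVP raises the barrier, counted from the reactant at its lowest located minimum, by 2.0 kcal/mol. In the third, in electronic energy in the gas phase, the change from B3LYP-D3(BJ)/def2-SVP to PBE0-D3(BJ)/def2-SVP//B3LYP-D3(BJ)/def2-SVP moves the barrier, counted from the reactant at its lowest located minimum, by 0.8 kcal/mol: the two values count as about the same.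

A medium around the molecule is the last thing to vary, with two continuum models for each of two media. In the one medium, the barrier, counted from the reactant at its lowest located minimum, rises by 3.2 kcal/mol on the way from the gas phase into a conductor-like polarizable continuum model of acetonitrile, at B3LYP-D3(BJ)/def2-SVP, in electronic energy. With the second model of that medium, the barrier, counted from the reactant at its lowest located minimum, rises by 2.7 kcal/mol on the way from the gas phase into the SMD (solvation model based on density) continuum model of acetonitrile, at B3LYP-D3(BJ)/def2-SVP, in electronic energy. Turning to the other medium, the barrier, counted from the reactant at its lowest located minimum, rises by 1.7 kcal/mol on the way from the gas phase into a conductor-like polarizable continuum model of toluene, at B3LYP-D3(BJ)/def2-SVP, in electronic energy. Its second model completes the series, and the barrier, counted from the reactant at its lowest located minimum, rises by 1.1 kcal/mol on the way from the gas phase into the SMD (solvation model based on density) continuum model of toluene, at B3LYP-D3(BJ)/def2-SVP, in electronic energy.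

Where does the step lead? The path ends at the uncharged product `CCC[SiH](CCC)SCC`. The step has a reaction energy of -53.2 kcal/mol at B3LYP-D3(BJ)/def2-SVP in the gas phase, in electronic energy, between the minima at the two ends of the path. The step has a reaction energy of -55.7 kcal/mol at ωB97M-V/def2-TZVP//B3LYP-D3(BJ)/def2-SVP in the gas phase, in electronic energy, between the minima at the two ends of the path.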